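The step placed before the forecaster was `CC[C:6](/[CH:9]=[N:1]/c1c(F)c(F)c(F)c(F)c1F)=[N+:4]=[N-:2]>>CC[c:6]1[cH:9][n:1](-c2c(F)c(F)c(F)c(F)c2F)[n:2][n:4]1`. The forecaster reasoned that the lone pair on the imine nitrogen N1 would be delivered to the terminal diazo nitrogen N2. It pictured a nucleophilic nitrogen attacking the electrophilic end of a diazo group. The step drawn here, read from left to right, is a ring closure of an alpha-diazoimine to a 1,2,3-triazole.

The drawing fixes what any discussion of this case has to start from. C6 carries the ethyl group and the diazo unit, in which N4 bears the formal positive charge and the terminal N2 the formal negative one. C6 is also joined to C9, a carbon bearing one hydrogen and double-bonded to N1, and N1 bears the pentafluorophenyl ring. The drawn product is a five-membered ring. Its new bond is N1-N2, and the ethyl group and the pentafluorophenyl ring stay on the atoms that carried them.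

The forecaster judged the ethyl group to make little difference to N2. It thought the pentafluorophenyl group would pull density from N1. The forecaster reasoned that N1 should then be a weaker nucleophile, and that the barrier should sit somewhat above that of an alkyl imine. The forecaster thought that rotating the chain and bending the diazo group would both be soft motions. The forecaster assumed that a barrier counted from the reactant minimum would include the cost of bringing N1 near N2. It concluded that these opposed influences would fix a single figure for the barrier.

The forecaster reasoned that the closure would be strongly exothermic, so that the transition state should come early. The forecaster then guessed a distance for the forming N1-N2 bond at that point.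

The optimised geometry is the natural place to begin. The optimised structure has an N1-N2 distance of 2.25 Å at the transition state. The forecast of 2.05 Å for N1-N2 turned out 0.20 Å too short. For comparison, the finished ring has an N1-N2 distance of 1.36 Å at the product end of the path.

Energy is the next matter, and it needs a stated convention: here the level is ωB97M-V/def2-TZVP//B3LYP-D3(BJ)/def2-SVP in the gas phase, energies are told in electronic energy and a barrier is measured from the minimum at the reactant end of the path, save where something else is named. Across the whole step the calculation arrives at a -20.0 kcal/mol reaction energy at ωB97M-V/def2-TZVP//B3LYP-D3(BJ)/def2-SVP in the gas phase, in electronic energy, between the minima at the two ends of the path.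

The height of the barrier comes in several versions, and the surroundings are the first variable to examine. Going from the gas phase to a conductor-like polarizable continuum model of acetonitrile at B3LYP-D3(BJ)/def2-SVP, in electronic energy, raises the barrier, counted from the minimum at the reactant end of the path, by 1.2 kcal/mol. Going from the gas phase to the SMD (solvation model based on density) continuum model of acetonitrile at B3LYP-D3(BJ)/def2-SVP, in electronic energy, moves the barrier, counted from the minimum at the reactant end of the path, by 0.5 kcal/mol: the two values count as about the same. A second medium receives the same two treatments. Going from the gas phase to a conductor-like polarizable continuum model of toluene at B3LYP-D3(BJ)/def2-SVP, in electronic energy, moves the barrier, counted from the minimum at the reactant end of the path, by 0.7 kcal/mol: the two values count as about the same. Going from the gas phase to the SMD (solvation model based on density) continuum model of toluene at B3LYP-D3(BJ)/def2-SVP, in electronic energy, moves the barrier, counted from the minimum at the reactant end of the path, by 0.1 kcal/mol: the two values count as about the same.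

The choice of functional and basis set is the remaining variable on the energy side: with the saddle point and the minima on both sides kept as optimised at B3LYP-D3(BJ)/def2-SVP, the barrier in electronic energy above the minimum at the reactant end of the path in the gas phase comes to 6.9 kcal/mol at B3LYP-D3(BJ)/def2-SVP, 7.0 kcal/mol at B3LYP/6-31G(d), 7.1 kcal/mol at PBE0-D3(BJ)/def2-SVP, 8.6 kcal/mol at ωB97X-D/def2-SVP and 9.3 kcal/mol at ωB97M-V/def2-TZVP. The blind forecast of 14.0 kcal/mol for the barrier in electronic energy above the minimum at the reactant end of the path at ωB97M-V/def2-TZVP//B3LYP-D3(BJ)/def2-SVP in the gas phase turned out 4.7 kcal/mol too high.

The electronic description of the structure calls for a convention of its own: the charges are IAO charges and the bond orders are of Wiberg's kind, in the IAO basis, at B3LYP-D3(BJ)/def2-SVP. The two atoms that meet are the ones to inspect. The atom N1 carries -0.31 e on N1 at the reactant end of the path, and then -0.27 e on N1 at the transition state. The atom N2 carries -0.06 e on N2 at the reactant end of the path, and then -0.02 e on N2 at the transition state.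

The bond orders complete the description of the ring atoms. The bond being made shows a bond order of 0.31 for N1-N2. The neighbouring ring bonds show a bond order of 1.27 for C9-C6, a bond order of 1.57 for N1-C9 and a bond order of 2.24 for N4-N2. N1-N2 stands at 21% of its change in bond order. The blind forecast that the transition state would be early holds: this is an early transition state.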